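Question: for the hydrogen shift `[H]/[O+:4]=[C-:5]\[CH2:1]C(N)O>>NC(O)/[CH:1]=[CH:5]/[OH:4]`, how high is the barrier, and how does that number move when the level of theory is changed?

Answer. One bond has to be made and one has to be broken. C5-H1 forms and C1-H1 breaks. In the reactant `[H]/[O+:4]=[C-:5]\[CH2:1]C(N)O`, H1 is bonded to C1, a carbon that also carries the carbon bearing the amino and hydroxy groups. Its neighbour C5 is drawn with a negative formal charge and a double bond to O4, which is drawn with a positive formal charge and carries a hydrogen of its own. In the product `NC(O)/[CH:1]=[CH:5]/[OH:4]`, the former H1 is bonded to C5. The drawn structures show two further changes. C5-O4 drops to a single bond, so O4 ends as a plain hydroxy group, and C5-C1 rises to a double bond. All formal charges are gone in the product. At the saddle point the reacting atoms C1, C5 and H1 form a ring of three atoms, with the hydrogen passing between two carbons that are bonded to each other.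

The saddle point and the minima on both sides of it were optimised at B3LYP-D3(BJ)/def2-SVP in the gas phase; every other level enters as a single point on those geometries. What is open is this: how does the barrier respond when the energies on these geometries are taken at each of the other three levels? One convention comes before the energies: unless something else is named, an energy here is an electronic energy at B3LYP-D3(BJ)/def2-SVP in the gas phase, and a barrier is counted from the minimum at the reactant end of the path.

The shifts are told before the barriers, beginning with the level that keeps the basis set of the geometry. Going from B3LYP-D3(BJ)/def2-SVP to B3LYP/def2-SVP//B3LYP-D3(BJ)/def2-SVP, in electronic energy in the gas phase, moves the barrier, counted from the minimum at the reactant end of the path, by 0.3 kcal/mol, which counts as about the same. Next comes the first of the two levels with the other basis set: going from B3LYP-D3(BJ)/def2-SVP to M06-2X/def2-TZVP//B3LYP-D3(BJ)/def2-SVP, in electronic energy in the gas phase, moves the barrier, counted from the minimum at the reactant end of the path, by 0.5 kcal/mol, which counts as about the same. For the remaining level, going from B3LYP-D3(BJ)/def2-SVP to ωB97M-V/def2-TZVP//B3LYP-D3(BJ)/def2-SVP, in electronic energy in the gas phase, moves the barrier, counted from the minimum at the reactant end of the path, by 0.2 kcal/mol, which counts as about the same.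

Now the barriers themselves, in the same order of levels. The climb from `[H]/[O+]=[C-]\CC(N)O` to the saddle point comes out as follows: on the geometries optimised at B3LYP-D3(BJ)/def2-SVP, the saddle point's and those of the minima on both sides, the barrier in electronic energy above the minimum at the reactant end of the path in the gas phase comes to 24.6 kcal/mol at B3LYP-D3(BJ)/def2-SVP, 24.3 kcal/mol at B3LYP/def2-SVP, 24.1 kcal/mol at M06-2X/def2-TZVP and 24.7 kcal/mol at ωB97M-V/def2-TZVP.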